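Which bonds have to be made and broken, named by their atom labels, in `CC[C@@H:9](CC#N)[C:2](=O)[CH:7]=[N+:4]=[N-:3]>>CC[C@@H:9](CC#N)[CH:7]=[C:2]=O.[N:4]#[N:3]`, and what barrier does this step carry? The step drawn here, read from left to right, is a Wolff rearrangement.

The bond to be made is C9-C7; the bonds to be broken are C9-C2 and C7-N4. Two further bonds stay in place and change their order: C2-C7 rises to a double bond, and N4-N3 rises to a triple bond.

The reactant `CC[C@@H:9](CC#N)[C:2](=O)[CH:7]=[N+:4]=[N-:3]` is an acyclic alpha-diazo ketone. C2 is its carbonyl carbon: it carries the oxygen by a double bond and stands between C9 and C7. C7 is the diazo carbon: it bears one hydrogen and is double-bonded to N4. N4 carries the formal positive charge and is double-bonded to the terminal N3, which carries the formal negative charge. C9 is a stereocentre bearing one hydrogen, an ethyl group and a cyanomethyl group. None of the bonds within these three substituents stands among the bonds that change, and the cyano group lies outside the reacting atoms.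

Two products leave the step. The first, `CC[C@H:9]([CH:7]=[C:2]=O)CC#N`, is a ketene: C9 now sits on C7, which keeps its hydrogen, and C2 bears the oxygen and C7, each by a double bond. The second, `[N:4]#[N:3]`, is dinitrogen, made up of N4 and N3 with no bond to carbon. C9 carries the same stereo mark in the labelled structures on both sides, with C7 in the place that C2 held.

Geometries from B3LYP-D3(BJ)/def2-SVP; on them electronic energies in the gas phase, barriers from the reactant at its lowest located minimum. This step's barrier reads 48.3 kcal/mol at B3LYP-D3(BJ)/def2-SVP and 38.6 kcal/mol at ωB97M-V/def2-TZVP, a move by -9.7 kcal/mol. In its class, 97 steps computed alike, the same change comes to -10.2 kcal/mol in the median and to between -11.1 kcal/mol and -8.2 kcal/mol in eight of ten: this step lies inside that span. What to allow for on a next step of this class computed alike: 2.0 kcal/mol around the barrier at B3LYP-D3(BJ)/def2-SVP with the class's median added, as in eight of ten or more of these steps. Held against this step: the sum, 38.1 kcal/mol, lies 0.5 kcal/mol from the barrier at ωB97M-V/def2-TZVP, 38.6 kcal/mol: inside the allowance.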